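Here is `Cn1ccn[c:4]1[NH:6][C:5](=[O:1])[CH:2]1CCN(S(=O)(=O)c2ccc3c(c2)CCO3)CC1`, molecule A, the first of the pair in your question about what it costs to turn these amides. Begin at the far end, at the benzene ring fused to a five-membered ring that holds an oxygen. A sulfonyl group leads from that benzene ring to the nitrogen of a piperidine ring, and the ring carbon opposite, C2, carries the carbonyl carbon C5, with O1 on it. C5 is bonded to N6, which holds H6 and joins C4 of an imidazole ring, a five-membered ring with a methyl on one nitrogen. OrbMol v2 (a neural network potential) gave coordinates and energies. The second drawing is `C/C([C:10](=[O:8])[NH:12][c:9]1cccc(OC(F)(F)F)c1)=[N:11]\NC(=O)c1ccncc1`, molecule B. Begin at its pyridine ring, whose carbonyl group leads through a nitrogen carrying hydrogen to N11. N11 is double-bonded to a carbon with a methyl, and that carbon holds the carbonyl carbon C10, with O8 on it. C10 is bonded to N12, which holds H12 and joins C9 of a benzene ring with a trifluoromethoxy group at the meta position. In each the step is a turn around the bond from carbon to nitrogen in an N-aryl amide. Both axes show the same pattern: a carbonyl carbon with its oxygen, then a nitrogen with one hydrogen and an aromatic ring carbon. They part at the neighbours. C5 holds a saturated ring carbon, while C10 holds a carbon double-bonded to N11. C4 lies between two ring nitrogens, while C9 lies in a benzene ring. In molecule B, keep an eye on N11, two bonds from C10.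

Molecule A first. C4 and H6 of molecule A trade places: C4 is on the side of O1 in the first minimum, H6 in the second minimum. At the saddle point C5-N6 of molecule A comes to 1.46 Å; it is 1.38 Å in the first minimum and 1.38 Å in the second minimum. A turn about C4-N6 of molecule A comes with the motion, and the group joined through C5-C2 of molecule A turns as well. Barriers count from the starting form, in gas-phase electronic energy. The path crosses a saddle point 16.2 kcal/mol above the start for molecule A. A single starting conformer stands behind each barrier. The end minus the start of molecule A is 0.0 kcal/mol, too little to call one the lower.

Now the second drawing. In the first minimum C9 of molecule B stands on the side of O8, and in the second minimum H12 does. C10-N12 of molecule B goes from 1.36 Å in the first minimum to 1.43 Å in the transition state and to 1.36 Å in the second minimum. The distance H12···N11 of molecule B is 2.1 Å in the first minimum, 3.3 Å at the saddle point and 3.7 Å in the second minimum. The group joined through N12-C9 of molecule B turns as well. Here the path goes over a saddle point 21.3 kcal/mol above the start for molecule B. The step of molecule B ends 7.8 kcal/mol above its start.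

Now set the two results side by side. From molecule A to molecule B the barrier goes up by 5.1 kcal/mol. Read that gap against both drawings as a whole. The molecules differ in more than the groups beside the axis. Their far ends carry a sulfonyl piperidine in one and a pyridine with its chain in the other. The potential was trained to match ωB97M-V in def2-TZVPD. That is the answer to your question, for these two paths. Each molecule has one located transition state here, and others may exist.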